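Bonds to make in `O=[C:1]=[C:3](Cl)Cl.CC[C:2]#[C:4]C(=O)OC>>CC[C:2]1=[C:4](C(=O)OC)[C:3](Cl)(Cl)[C:1]1=O`: C1-C2 and C3-C4. As drawn, C3-C1 drops to a single bond and C2-C4 goes from triple to double, and both links stay in place. The step drawn here, read from left to right, is a [2+2] cycloaddition of a ketene with an alkyne to a cyclobutenone. Partner A is `O=[C:1]=[C:3](Cl)Cl`, which bears C1 and C3, and partner B is `CC[C:2]#[C:4]C(=O)OC`, which bears C2 and C4.

Now the neighbours of the reacting atoms. C1 carries the carbonyl oxygen and C3 the two chlorine atoms. On the other molecule, C2 bears the ethyl group and C4 the methyl ester group. The drawn product holds a four-membered ring with a carbonyl group in it.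

Open questions for later me: do the two new bonds grow at one pace, or does one of them run ahead? Which partner gives electrons? How high is the climb, and where does the step end?

Bond orders are Wiberg bond orders in the IAO basis and charges are IAO charges, at B3LYP-D3(BJ)/def2-SVP. The saddle point has 2.80 Å for C3-C4 and 1.76 Å for C1-C2 at the transition state. At the transition state, C1-C2 is further along than C3-C4. In bond orders, the optimised structure has a bond order of 0.51 for C1-C2 at the transition state and a bond order of 0.12 for C3-C4. The drawn double bond C3-C1 and triple bond C2-C4 stand at a bond order of 1.42 for C3-C1 and a bond order of 2.21 for C2-C4. As progress, C1-C2 has made 52% of its change in bond order, and C3-C4 has made 12% of its change in bond order.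

Where on the path does that put the saddle point? The two forming bonds have made 32% of their change in bond order on average, and the transition state is early.

Now the electrons. Partner B has given up 0.25 e of charge at the transition state, and partner A has taken up 0.25 e of charge at the transition state. On the orbital side, the gap from the HOMO of partner A to the LUMO of partner B at B3LYP-D3(BJ)/def2-SVP, 5.5 eV, is larger than the gap from the HOMO of partner B to the LUMO of partner A at B3LYP-D3(BJ)/def2-SVP, 4.8 eV.

Last, the energy. Energies are given in electronic energy with zero-point energy at ωB97M-V/def2-TZVP//B3LYP-D3(BJ)/def2-SVP in the gas phase and a barrier is counted from the separated molecules, unless something else is named. The climb comes out as a 19.1 kcal/mol barrier above the separated molecules, in electronic energy with zero-point energy at ωB97M-V/def2-TZVP//B3LYP-D3(BJ)/def2-SVP in the gas phase. The far end of the step sits at a reaction energy of -54.6 kcal/mol between the separate, relaxed molecules of the two sides, in electronic energy with zero-point energy at ωB97M-V/def2-TZVP//B3LYP-D3(BJ)/def2-SVP in the gas phase.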